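`CC(C)/[CH:9]=[S+:4]/[O-:5].CC(C)(C)[C:7]#[CH:6]>>CC(C)[C@H:9]1[S:4][O:5][CH:6]=[C:7]1C(C)(C)C`

`CC(C)/[CH:9]=[S+:4]/[O-:5].Clc1cccc([C:7]#[CH:6])c1>>CC(C)[C@@H:9]1[S:4][O:5][CH:6]=[C:7]1c1cccc(Cl)c1`

The two reactions shown share their class: either one, taken from left to right as drawn, is a 1,3-dipolar cycloaddition of a sulfine (a thiocarbonyl oxide) to an alkyne.

Both the tert-butyl member and the 3-chlorophenyl member start from one and the same sulfine on the left-hand side: C9 carries an isopropyl group and a hydrogen and is double-bonded to S4, and S4 carries O5, with a formal positive charge on S4 and a formal negative charge on O5. Its partner is a terminal alkyne, whose triple bond joins C6, which bears a hydrogen, to C7, which bears the varied group. The right-hand side of each reaction is one molecule, a five-membered ring of C9, S4, O5, C6 and C7. Two bonds are new there: C9-C7 forms, and O5-C6 forms. C9-S4 drops to a single bond. C7-C6, triple on the left-hand side, is a double bond in the ring. The formal charges on S4 and O5 are gone. The one group that is changed is the substituent on C7: a tert-butyl group in the tert-butyl member, a 3-chlorophenyl group in the 3-chlorophenyl member. On each side it is bonded directly to C7, an atom whose bonds change: on the left-hand side to the alkyne carbon, on the right-hand side to the ring carbon that carries the new bond to C9 and the double bond to C6. The chlorine stands further off, at the meta position of the aryl ring.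

The four reaction energies are computed at B3LYP-D3(BJ)/def2-SVP for the gas phase; the same structures, optimised at B3LYP-D3(BJ)/def2-SVP, are used for both kinds of energy, and the harmonic frequencies come from that level; for both members the reaction energy is taken between the separate, relaxed molecules of the two sides, right-hand side less left-hand side; which member has the lower, that is the more negative, reaction energy is said only for differences above 1.0 kcal/mol; zero-point correction means adding, for each molecule, the energy that its harmonic vibrations keep at absolute zero.

In electronic energy the reaction energy of the tert-butyl member is -62.8 kcal/mol and that of the 3-chlorophenyl member -66.4 kcal/mol, so that the 3-chlorophenyl member lies 3.6 kcal/mol lower.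

In the zero-point-corrected energy, -57.9 kcal/mol is computed as the reaction energy of the tert-butyl member, -61.9 kcal/mol as that of the 3-chlorophenyl member: the 3-chlorophenyl member is lower in reaction energy by 4.0 kcal/mol.

Run the 3-chlorophenyl member's reaction forwards and the tert-butyl member's backwards, on paper: the energy of that exchange is the 3-chlorophenyl member's reaction energy less the tert-butyl member's.

From electronic energy to the zero-point-corrected energy, +4.9 kcal/mol is the shift of the tert-butyl member's reaction energy and +4.5 kcal/mol that of the 3-chlorophenyl member's: the difference goes from -3.6 kcal/mol to -4.0 kcal/mol, a change of 0.4 kcal/mol.

In this class, where 566 pairs of 461 reactions are counted, one reaction energy shifts by 4.3 kcal/mol and a pair's difference by 0.2 kcal/mol (median sizes); in eight pairs out of ten the difference changes by 0.3 kcal/mol at most; a lower member is named in electronic energy in 435 pairs; in the zero-point-corrected energy that member stays lower in 422, gives way in none, and the call is too close in 13; this pair is part of that count.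

In the case of one more pair from this class, no correction is applied: the difference in electronic energy is taken over in the zero-point-corrected energy, and eight times out of ten that misses by 0.3 kcal/mol or less; the lower member stays the lower in 422 of 435 pairs that can be ranked; for a single reaction energy the median shift is 4.3 kcal/mol, two times the difference's 0.2 kcal/mol or more; the accuracy of the harmonic treatment is not what these counts test.

This pair's own difference changes by 0.4 kcal/mol between the two settings, outside the rule's 0.3 kcal/mol; the 3-chlorophenyl member stays the lower member, in electronic energy and in the zero-point-corrected energy.

How often such an estimate holds was counted on some computed cases of the class; for further cases it may hold less often.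

A basis as small as def2-SVP describes oxidised sulfur poorly. B3LYP-D3(BJ)/def2-SVP puts the electronic reaction energies too low: on the same geometries ωB97M-V/def2-TZVP gives -49.6 kcal/mol for the tert-butyl member and -52.9 kcal/mol for the 3-chlorophenyl member.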